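Notes to self on one saddle point, to pin down what "the barrier" means. Reaction as drawn: `C[CH2:4][OH:7].C[C:1](c1cc(F)cc(F)c1)=[O:3]>>C[CH:4]=[O:7].C[C@H:1](c1cc(F)cc(F)c1)[OH:3]`. Two bonds form, H4-C1 and H7-O3, and two break, H4-C4 and O7-H7. So H4 leaves C4 for C1, and H7 leaves O7 for O3. Between the drawn ends, C4-O7 rises to a double bond and C1-O3 drops to a single bond. The ketone carbon C1 starts with a methyl group, O3 and a phenyl ring bearing two fluorines; on the product side it has four different groups, with H4 and the hydroxyl oxygen O3 among them.

The step drawn here, read from left to right, is an uncatalysed transfer of two hydrogens from an alcohol to a carbonyl group.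

Two things are open. How high is the saddle point that passes both hydrogens across? And how many different numbers can honestly be called its barrier?

Convention for everything below: the level is ωB97M-V/def2-TZVP//B3LYP-D3(BJ)/def2-SVP in the gas phase, the energies are given in electronic energy and a barrier is counted from the separated molecules, unless something else is named. The calculation finds a barrier of 30.0 kcal/mol at ωB97M-V/def2-TZVP//B3LYP-D3(BJ)/def2-SVP in the gas phase, in electronic energy, above the separated molecules for this step. In the next kind along, the saddle point shows a barrier of 26.6 kcal/mol at ωB97M-V/def2-TZVP//B3LYP-D3(BJ)/def2-SVP in the gas phase, in electronic energy with zero-point energy, above the separated molecules. Going from electronic energy to electronic energy with zero-point energy at B3LYP-D3(BJ)/def2-SVP in the gas phase lowers the barrier, counted from the separated molecules, by 3.4 kcal/mol.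

The enthalpy of activation is the enthalpy of the saddle point minus that of the starting molecules. Here the climb comes out as a barrier of 26.0 kcal/mol at ωB97M-V/def2-TZVP//B3LYP-D3(BJ)/def2-SVP in the gas phase, in enthalpy, above the separated molecules, and going from electronic energy to enthalpy at B3LYP-D3(BJ)/def2-SVP in the gas phase lowers the barrier, counted from the separated molecules, by 4.0 kcal/mol.

On to free energy, where the step stands at a barrier of 38.6 kcal/mol at ωB97M-V/def2-TZVP//B3LYP-D3(BJ)/def2-SVP in the gas phase, in free energy (harmonic, 1 atm), above the separated molecules. Going from electronic energy to free energy (harmonic, 1 atm) at B3LYP-D3(BJ)/def2-SVP in the gas phase raises the barrier, counted from the separated molecules, by 8.6 kcal/mol. Swap in the other treatment of the low modes and the entry is a barrier of 39.6 kcal/mol at ωB97M-V/def2-TZVP//B3LYP-D3(BJ)/def2-SVP in the gas phase, in free energy (low modes after Grimme, 1 atm), above the separated molecules, and going from electronic energy to free energy (low modes after Grimme, 1 atm) at B3LYP-D3(BJ)/def2-SVP in the gas phase raises the barrier, counted from the separated molecules, by 9.6 kcal/mol. Changing the standard state gives a barrier of 36.7 kcal/mol at ωB97M-V/def2-TZVP//B3LYP-D3(BJ)/def2-SVP in the gas phase, in free energy (harmonic, 1 M), above the separated molecules, and going from electronic energy to free energy (harmonic, 1 M) at B3LYP-D3(BJ)/def2-SVP in the gas phase raises the barrier, counted from the separated molecules, by 6.7 kcal/mol. The low-mode version of that same standard state is a barrier of 37.7 kcal/mol at ωB97M-V/def2-TZVP//B3LYP-D3(BJ)/def2-SVP in the gas phase, in free energy (low modes after Grimme, 1 M), above the separated molecules, and going from electronic energy to free energy (low modes after Grimme, 1 M) at B3LYP-D3(BJ)/def2-SVP in the gas phase raises the barrier, counted from the separated molecules, by 7.7 kcal/mol.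

Now keep the geometries and change only the method. Level after level on the same structures (the saddle point and the minima on both sides, from B3LYP-D3(BJ)/def2-SVP), the barrier in electronic energy above the separated molecules in the gas phase reads 21.8 kcal/mol at B3LYP-D3(BJ)/def2-SVP, 28.9 kcal/mol at M06-2X/6-311+G(d,p), 28.3 kcal/mol at M06-2X/6-31G(d), 25.2 kcal/mol at ωB97X-D/def2-SVP and 30.0 kcal/mol at ωB97M-V/def2-TZVP. As differences, with B3LYP-D3(BJ)/def2-SVP as the reference, M06-2X/6-311+G(d,p)//B3LYP-D3(BJ)/def2-SVP gives a barrier, counted from the separated molecules, that is 7.1 kcal/mol higher, in electronic energy in the gas phase, and with B3LYP-D3(BJ)/def2-SVP as the reference, M06-2X/6-31G(d)//B3LYP-D3(BJ)/def2-SVP gives a barrier, counted from the separated molecules, that is 6.5 kcal/mol higher, in electronic energy in the gas phase. Last of the three, with B3LYP-D3(BJ)/def2-SVP as the reference, ωB97X-D/def2-SVP//B3LYP-D3(BJ)/def2-SVP gives a barrier, counted from the separated molecules, that is 3.4 kcal/mol higher, in electronic energy in the gas phase.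

Where does the step lead? The path ends with a reaction energy of 1.2 kcal/mol at ωB97M-V/def2-TZVP//B3LYP-D3(BJ)/def2-SVP in the gas phase, in electronic energy, between the minima at the two ends of the path. The same path also has a reaction energy of 3.6 kcal/mol at B3LYP-D3(BJ)/def2-SVP in the gas phase, in electronic energy, between the minima at the two ends of the path.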